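`CCC[C:8]#[N+:2][S-:3].C[C:4](CC#N)=[CH2:1]`

A propyl group sits on C8 of the nitrile sulfide, the carbon end of the chain C8, N2, S3; a methyl group and a cyanomethyl group sit on C4 of the alkene, and C1 is a methylene end carrying two hydrogens: `CCC[C:8]#[N+:2][S-:3].C[C:4](CC#N)=[CH2:1]>>CCC[C:8]1=[N:2][S:3][CH2:1][C@@:4]1(C)CC#N`.

As drawn, from left to right, this step is a 1,3-dipolar cycloaddition of a nitrile sulfide to an alkene.

What does each molecule bring? In the nitrile sulfide, C8 is triply bonded to N2, N2 bears a formal positive charge, and S3, singly bonded to N2, bears a formal negative charge. The alkene has its one carbon-carbon double bond between C4 and C1. C4 carries no hydrogen, and the methylene carbon of the cyanomethyl group stands between C4 and the cyano group.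

Which atoms meet? The two ends of the chain C8, N2, S3 meet the two ends of the double bond. C8 takes the substituted end, C4, and S3 takes the methylene end, C1. C8-C4 forms and S3-C1 forms.

What becomes of the bonds already there? C4-C1 drops to a single bond. C8-N2, triple as drawn in the nitrile sulfide, stands as a double bond in the product. The formal charges on N2 and S3 are gone from the drawing. The bond between nitrogen and sulfur stays single as drawn, and the propyl chain and the cyano group take part in none of the changes.

What is new in the product? A five-membered ring of C8, N2, S3, C1 and C4. C8 now bears the propyl group and a double bond to N2. C4 has four carbon neighbours and is drawn with one configuration. C1 is a ring methylene between S3 and C4.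

In this class two molecules meet at the saddle point; level, geometries and harmonic frequencies: B3LYP-D3(BJ)/def2-SVP, gas phase; both barriers count from the separated molecules.

Zero-point energy is what a molecule's vibrations keep at absolute zero; a barrier takes in its change from starting point to saddle point.

In electronic energy 6.9 kcal/mol, with zero-point energy 7.9 kcal/mol: this reaction's correction comes to +1.0 kcal/mol.

491 reactions of the class are counted: their median correction is +1.0 kcal/mol, and four of five run from +0.7 kcal/mol to +1.3 kcal/mol.

Adding 1.0 kcal/mol to the electronic barrier of each of these reactions gave the one with zero-point energy to within 0.3 kcal/mol in at least four cases in five: the margin to keep.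

For this reaction the sum is 7.9 kcal/mol, the computed barrier 7.9 kcal/mol: a gap of 0.0 kcal/mol, inside the margin.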